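Look first at what sits on the reacting atoms in this reaction: `CO/[CH:2]=[CH:3]/[CH:1]=[CH2:8].CC[C:9]#[C:4]C(=O)OC>>CC[C:9]1=[C:4](C(=O)OC)[CH2:8][CH:1]=[CH:3][C@H:2]1OC`. In the chain, C2 carries a methoxy group and C8 is a bare methylene end. Across the triple bond, C9 carries an ethyl group and C4 carries the methyl ester group. What has to change? C8-C4 forms and C2-C9 forms, and the product is a ring of six atoms. C8-C1 drops to a single bond, C3-C2 drops to a single bond, C1-C3 rises to a double bond, and the triple bond C4-C9 drops to a double bond.

The step drawn here, read from left to right, is a Diels-Alder reaction with an alkyne as the dienophile. Turning an acyl group about its bond to the alkyne carbon can give more than one saddle point, and only one of them is given here, so its barrier is not shown to be the lowest; in a check of twelve reactions of ester and ketone alkynes (b3lyp-d3bj with def2-svp, three starts each, one group turned) two or three were found, the next about as high as the lowest on ten.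

What would you expect from the structures alone? The forecaster expected the methoxy group to raise the highest occupied orbital of the diene and to concentrate its coefficient on C8. The ester group should lower the empty orbital of the alkyne and enlarge its coefficient on C9. The forecaster reasoned that those two ends would prefer to pair, and that the path drawn here would join the opposite ends. The forecaster thought this mismatch would lose the stabilization of the better pairing. The ethyl group on C9 should also stand in the way of the forming C2-C9 bond. The forecaster judged alkynes less reactive than activated alkenes, since an approaching alkyne would distort less easily. And the whole step? The forecaster reasoned that two pi bonds would give way to two sigma bonds and that the ester would conjugate with the new ring double bond. That should make the step run downhill.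

Now to the calculation. The setting, unless another is named: electronic energy, ωB97M-V/def2-TZVP//B3LYP-D3(BJ)/def2-SVP, the gas phase, with a barrier measured from the separated molecules. Here you find a barrier that comes to 21.0 kcal/mol in electronic energy above the separated molecules at ωB97M-V/def2-TZVP//B3LYP-D3(BJ)/def2-SVP in the gas phase. The blind forecast of 25.0 kcal/mol for the barrier in electronic energy above the separated molecules at ωB97M-V/def2-TZVP//B3LYP-D3(BJ)/def2-SVP in the gas phase proved 4.0 kcal/mol too high.

Does that number stay put when you change the kind of energy? Next comes a barrier that comes to 22.1 kcal/mol in electronic energy with zero-point energy above the separated molecules at ωB97M-V/def2-TZVP//B3LYP-D3(BJ)/def2-SVP in the gas phase. Enthalpy brings a barrier that comes to 21.6 kcal/mol in enthalpy above the separated molecules at ωB97M-V/def2-TZVP//B3LYP-D3(BJ)/def2-SVP in the gas phase. With free energy you meet a barrier that comes to 35.8 kcal/mol in free energy (harmonic, 1 atm) above the separated molecules at ωB97M-V/def2-TZVP//B3LYP-D3(BJ)/def2-SVP in the gas phase.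

The treatment of low modes after Grimme gives each vibration an entropy between that of a harmonic oscillator and that of a free rotor, closer to the rotor the softer the vibration, while zero-point energy and enthalpy stay harmonic. This treatment gives a barrier that comes to 36.4 kcal/mol in free energy (low modes after Grimme, 1 atm) above the separated molecules at ωB97M-V/def2-TZVP//B3LYP-D3(BJ)/def2-SVP in the gas phase. Change the standard state and you find a barrier that comes to 33.9 kcal/mol in free energy (harmonic, 1 M) above the separated molecules at ωB97M-V/def2-TZVP//B3LYP-D3(BJ)/def2-SVP in the gas phase. With the low modes treated after Grimme, you find a barrier that comes to 34.5 kcal/mol in free energy (low modes after Grimme, 1 M) above the separated molecules at ωB97M-V/def2-TZVP//B3LYP-D3(BJ)/def2-SVP in the gas phase.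

From where do you count? You can also start at the complex of the two partners. That start gives a barrier that comes to 25.4 kcal/mol in electronic energy above the complex of the two partners at ωB97M-V/def2-TZVP//B3LYP-D3(BJ)/def2-SVP in the gas phase. The harmonic treatment offers a barrier that comes to 28.1 kcal/mol in free energy (harmonic, 1 atm) above the complex of the two partners at ωB97M-V/def2-TZVP//B3LYP-D3(BJ)/def2-SVP in the gas phase. The low modes after Grimme give a barrier that comes to 27.1 kcal/mol in free energy (low modes after Grimme, 1 atm) above the complex of the two partners at ωB97M-V/def2-TZVP//B3LYP-D3(BJ)/def2-SVP in the gas phase. How far apart do the two zeros lie? Counted from the complex of the two partners the barrier in electronic energy at B3LYP-D3(BJ)/def2-SVP in the gas phase is 6.4 kcal/mol higher than counted from the separated molecules. The depth of the complex is no sharp number here: in a double-zeta basis close partners borrow each other's basis functions, and that lowers both the complex and the transition state by a few kcal/mol against the separated molecules.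

Where does the step lead? The step has a reaction energy of -55.7 kcal/mol in electronic energy between the minima at the two ends of the path at ωB97M-V/def2-TZVP//B3LYP-D3(BJ)/def2-SVP in the gas phase. The geometry method yields a reaction energy of -54.8 kcal/mol in electronic energy between the minima at the two ends of the path at B3LYP-D3(BJ)/def2-SVP in the gas phase. The step also comes with a reaction energy of -60.0 kcal/mol in electronic energy between the separate, relaxed molecules of the two sides at ωB97M-V/def2-TZVP//B3LYP-D3(BJ)/def2-SVP in the gas phase. The blind forecast of -52.0 kcal/mol for the reaction energy in electronic energy between the separate, relaxed molecules of the two sides at ωB97M-V/def2-TZVP//B3LYP-D3(BJ)/def2-SVP in the gas phase proved 8.0 kcal/mol too high.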